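Notes to self, starting at the reacting atoms on the left side: the pyridine `Clc1ccccc1-c1ccc[n:3]c1` has a bare ring nitrogen N3, with no substituent on it and no formal charge, and the peracid `C[C:1](=[O:5])[O:8][OH:7]` has a peroxide link O7-O8, with H7 on the outer oxygen O7 and the acetyl carbon C1 on O8. The right side is `Clc1ccccc1-c1ccc[n+:3]([O-:7])c1` and `C[C:1]([OH:5])=[O:8]`. As drawn, from left to right, this step is an oxidation of a pyridine at nitrogen to its N-oxide by a peracid. The pyridine carries an ortho-chlorophenyl group on the ring carbon meta to N3, with the chlorine next to the link between the two rings. On the product side the pyridine has become its oxide: N3 bears O7, with a formal plus charge on N3 and a formal minus charge on O7. The peracid has become acetic acid, with a hydroxyl oxygen O5 and a carbonyl oxygen O8 on C1. Two bonds are new, N3-O7 and H7-O5. Two are gone, O7-O8 and O7-H7. O7 has lost both of its partners from the left side, and N3 is its one bonded partner on the right. The two oxygens on C1 trade roles as drawn: O8-C1 rises to a double bond and C1-O5 drops to a single bond. In this class two molecules become two others; energies, geometries and harmonic frequencies alike come from B3LYP-D3(BJ)/def2-SVP, gas phase; a reaction energy here is the product side's energy less the reactant side's, taken between the separate, relaxed molecules of the two sides; each species counts as an ideal gas at 1 atm, 298.15 K. For this step the calculation gives a reaction energy of -25.3 kcal/mol in electronic energy and of -24.4 kcal/mol in free energy: its correction is +0.9 kcal/mol. By itself the entropy term is +0.4 kcal/mol: no molecule is gained or lost, so little free motion is traded for vibration or back; zero-point energy and thermal enthalpy make up the other +0.5 kcal/mol of the correction. Class aside, over 2,071 computed steps in which two molecules become two others, none larger than 23 non-hydrogen atoms, around a median of +1.9 kcal/mol, four in five of the corrections lie from +0.1 kcal/mol to +3.7 kcal/mol; where no class is known, add 1.9 kcal/mol to the electronic reaction energy and keep a margin of 1.8 kcal/mol. A step run backwards has the opposite correction, though, so that estimate holds only for steps like those counted. Narrowed to this class (58 counted steps) the median correction is +1.0 kcal/mol and four in five fall between +0.8 kcal/mol and +1.7 kcal/mol; the step told here stands inside that range. Knowing the class sharpens the estimate: add 1.0 kcal/mol to the electronic reaction energy of a further step to reach the one in free energy, margin 0.7 kcal/mol, that range's farthest reach from its median; neither margin says how accurate a reaction energy is at this level: each measures the spread of the correction. Worked on this step, the rule by the count of molecules gives -23.4 kcal/mol; computed: -24.4 kcal/mol; 1.0 kcal/mol apart, inside the count's margin of 1.8 kcal/mol. The class's rule, worked likewise: -25.3 kcal/mol plus 1.0 kcal/mol gives -24.3 kcal/mol, 0.1 kcal/mol from the computed -24.4 kcal/mol, inside the class's margin of 0.7 kcal/mol; here the class's rule comes nearer.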